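What barrier does this step have in two kinds of calculation, and what do I allow for on a next step of its class?

Two hydroxyl groups and a methylamino group sit on one carbon here, and that carbon stands next to a carbon-carbon double bond: `C[C:4](=[CH2:6])[C:1](O)(O)[NH:3]C>>C[C:4]([CH2:6][NH:3]C)=[C:1](O)O`. By its class are meant the steps of two public data sets, computed anew, that share its pattern of bonds formed, broken and changed in order between the same elements.

Look at C1 in the reactant. It is a saturated carbon with four single bonds: two to the hydroxyl oxygens, one to the nitrogen N3 and one to the alkene carbon C4. N3 is a secondary amine nitrogen, carrying one hydrogen and a methyl group beside its bond to C1. C4 bears a methyl group, and its double bond runs to C6, a methylene end with two hydrogens and no other substituent. The molecule is neutral and open-chain, and no atom in it has a formal charge.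

Reactant and product are isomers. No atom enters or leaves, and every hydrogen stays on the atom that carries it in the reactant. What changes is the carbon partner of N3, which passes from one end of the three-carbon unit C1, C4, C6 to the other. N3-C1 breaks and C6-N3 forms, and N3 keeps its hydrogen and its methyl group throughout. In the same step C6-C4 drops to a single bond and C1-C4 rises to a double bond. At the saddle point C1, C4, C6 and N3 form a ring of four atoms.

New in the product is the amine carbon C6, now bonded to N3 and C4, and the double bond at C1, which now bears two hydroxyl groups and nothing else beside C4.

Geometries from B3LYP-D3(BJ)/def2-SVP; on them electronic energies in the gas phase, barriers from the minimum at the reactant end of the path. The barrier of this step: 74.0 kcal/mol at M06-2X/def2-TZVP; 72.2 kcal/mol at ωB97M-V/def2-TZVP; the move, -1.8 kcal/mol. Over 181 steps of the class, computed alike, that change has a median of -1.5 kcal/mol; its middle eight tenths run from -2.2 kcal/mol to -0.9 kcal/mol: this step lies inside that span. A next step of this class computed alike: its barrier at M06-2X/def2-TZVP plus the class's median, give or take 0.7 kcal/mol, is what to expect at ωB97M-V/def2-TZVP: it held in eight of ten or more of these steps. On this step itself 74.0 kcal/mol with the median added gives 72.5 kcal/mol, 0.3 kcal/mol from the 72.2 kcal/mol at ωB97M-V/def2-TZVP: within that allowance; with nothing added the two barriers lie 1.8 kcal/mol apart; this step is itself among the 181 steps counted.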